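`[RhH2+:1]<-1<-2(<-[CH2:7]=[CH:3]2CS/C=C(\n2c(C(=O)c3ccc(Br)cc3)noc2=[O:6])C)(<-[P:4](C)(C)CC[P:2]1(C)C)<-[OH:5]C`

A: The organic partner is a thioether with an allyl group on sulfur, and its end alkene C3-C7 lies side-on on Rh1. On its other side, sulfur holds an alkene carbon whose partner carries a methyl group and the nitrogen of a ring of carbon, nitrogen and oxygen atoms. That ring bears a bromobenzoyl group and the carbonyl oxygen O6. Here is the step: `[RhH2+:1]<-1<-2(<-[CH2:7]=[CH:3]2CS/C=C(\n2c(C(=O)c3ccc(Br)cc3)noc2=[O:6])C)(<-[P:4](C)(C)CC[P:2]1(C)C)<-[OH:5]C>>[RhH+:1]<-1(<-[P:4](C)(CC[P:2]1(C)C)C)([C@H:3](CS/C=C(/C)n1c(C(=O)c2ccc(cc2)Br)noc1=[O:6])[CH3:7])<-[OH:5]C`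

B: How do I read the metal side of that drawing?

A: An arrow marks a ligand atom that lends electrons to the metal, and arrows from neighbouring carbons stand together for one side-on hold.

B: Where do the numbers come from?

A: Both energies and geometries rest on the neural network potential OrbMol v2.

B: Then what sits on the metal?

A: The ligands on Rh1 at the start include bis(dimethylphosphino)ethane and methanol. Phosphorus atoms P2 and P4 both sit on Rh1, H5 belongs to the methanol, and H1 sits on Rh1 as well. Sulfur and the ring stay off the metal in the drawing.

B: Which atoms move?

A: The step is a hydride shift from a cationic rhodium dihydride to the end carbon of a bound alkene. C7-H1 forms while Rh1-H1 and Rh1-C7 turn into an agostic contact. C3 ends up carrying Rh1 as a stereocentre, with C7 as its methyl group.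

B: Does the alkene have to turn first?

A: The alkene starts lined up with the bond from Rh1 to H1, so no turn is in the barrier.

B: How many ligand arrangements were computed, and with what charge?

A: One arrangement of the ligands was computed. The complex bears one positive charge in all, with no counterion.

B: How do the bonds of the moving hydrogen run?

A: At the start Rh1-H1 is 1.58 Å, at the transition state 1.62 Å, at the end 1.85 Å. Rh1-C7 is 2.24 Å at the start, 2.23 Å in the transition state and 2.31 Å at the end. C7-H1 is 1.18 Å at the end.

B: And C7-H1 in the transition state?

A: No length is given for C7-H1 at the transition state, where the method is less sure.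

B: Does anything link C7 to the metal at the end?

A: It is not drawn, but at the end H1 and C7 are still held by Rh1, an agostic contact.

B: What about the carbon frame and the phosphorus atoms?

A: C3-C7 comes to 1.42 Å in the transition state, against 1.38 Å at the start and 1.50 Å at the end. Rh1-C3 runs from 2.16 Å at the saddle point to 2.07 Å at the end. Rh1-P2 comes to 2.33 Å in the transition state, against 2.37 Å at the start and 2.23 Å at the end. Rh1-P4 passes from 2.26 Å through 2.30 Å in the transition state to 2.36 Å.

B: Does the methanol hydrogen stay near the ring's carbonyl oxygen?

A: The contact H5···O6 moves from 1.8 Å at the start to 1.8 Å in the transition state and to 1.7 Å at the end.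

B: And the energies?

A: OrbMol v2 approximates ωB97M-V/def2-TZVPD; a small network taught at this level on similar steps corrected the electronic energies. Zero-point energy is left out of the electronic energies, and a hydrogen moves in this step. Values are gas-phase electronic energy, counted from the first minimum. The step has a 2.7 kcal/mol barrier. The barrier comes from one starting conformer. Against it stands a barrier that comes to 6.3 kcal/mol for the way back. Counted from the start, the final form is 3.6 kcal/mol lower. In one direction, forward or back, the barrier lies near the method's error.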